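On seeing `O=C(/C=C\O)C(O)O` next to `O=C=C[C@H](O)C(O)O`, the forecaster thought of a shift of a saturated carbon along a chain of three carbons. The drawn structures set the frame for that thought. In the labelled reactant `O=[C:6](/[CH:7]=[CH:9]\O)[CH:4](O)O`, C4 is the carbon that bears two hydroxyl groups, and it is joined to the carbonyl carbon C6. C6 is joined to C7, and C7 is joined by a double bond to C9, which carries one hydroxyl group. In the product `O=[C:6]=[CH:7][C@H:9](O)[CH:4](O)O`, C4 sits on C9, and C6 stands between its oxygen and C7 with a double bond on each side. So C4-C6 breaks and C4-C9 forms. C6-C7 rises to a double bond. C9-C7 drops to a single bond. The hydrogens stay where they are drawn.

The forecaster reasoned that the migrating carbon would be bound in part to both of its partners at once, in a cyclic arrangement of four centres. It reasoned that a shift of this kind would lack a favourable orbital pathway, so that the barrier should be high. The forecaster thought that the hydroxyl groups would change this only slightly. The hydroxyl groups on the migrating carbon might, it argued, support a centre that becomes short of electrons. The forecaster judged the cumulated product to be the poorer arrangement, so that the saddle point might lie somewhat past the midpoint. Both partial bonds were expected to be long and close to each other in length, and on that ground the forecaster concluded that the transition state should be called central. For the geometry the forecaster pictured a stretched breaking bond, and it expected the forming contact to be somewhat longer than that.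

The geometry comes before the energy. In the optimised saddle point the reacting atoms C4, C6, C7 and C9 form a ring of four atoms, and the path runs in one stage. The breaking bond starts out with C4-C6 at 1.54 Å at the reactant end of the path. The saddle point then has C4-C6 at 2.10 Å at the transition state. For this bond, the forecast of 2.05 Å for C4-C6 was 0.05 Å too short, which counts as a hit. The bond that closes the new link is found with C4-C9 at 2.41 Å. The forecast of 2.20 Å for C4-C9 was 0.21 Å too short. Once the shift is complete, the calculation has C4-C9 at 1.53 Å at the product end of the path. The vibration that carries the molecule across the saddle point appears as a single imaginary frequency of 719i cm-1. Within that motion, of the stretching of the two forming and breaking bonds in the imaginary mode, C4-C6 makes up 55%, and of the stretching of the two forming and breaking bonds in the imaginary mode, C4-C9 makes up 45%.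

Lengths are one way to look at a partial bond; bond orders are another. As a convention, charges are IAO charges and bond orders are Wiberg bond orders in the IAO basis, at B3LYP-D3(BJ)/def2-SVP. The migrating carbon keeps a C4-C6 bond order of 0.41 at the transition state and has a C4-C9 bond order of 0.24. Along the chain, the saddle point shows a C6-C7 bond order of 1.46 and a C9-C7 bond order of 1.18. Set against the two ends of the path, C4-C6 has covered 55% of the way to its product bond order, while C4-C9 has covered 26% of the way to its product bond order. As one figure, on average the two forming and breaking bonds stand at 40% of their change in bond order. Regarding where the saddle point lies along the path, the blind forecast that the transition state would be central holds: this is a central transition state.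

What remains is the height of the saddle point. For the energies, barriers are counted from the minimum at the reactant end of the path; unless something else is named they are given in electronic energy, in the gas phase, at ωB97M-V/def2-TZVP//B3LYP-D3(BJ)/def2-SVP. The two ends of the path are separated by a 4.6 kcal/mol reaction energy in electronic energy between the minima at the two ends of the path at ωB97M-V/def2-TZVP//B3LYP-D3(BJ)/def2-SVP in the gas phase. Two other functionals give a cross-check on the climb. One of them yields a barrier in electronic energy above the minimum at the reactant end of the path at B3LYP-D3(BJ)/def2-SVP in the gas phase that comes to 89.5 kcal/mol. The other yields a barrier in electronic energy above the minimum at the reactant end of the path at M06-2X/def2-TZVP//B3LYP-D3(BJ)/def2-SVP in the gas phase that comes to 90.9 kcal/mol. The reference treatment leads to a barrier in electronic energy above the minimum at the reactant end of the path at ωB97M-V/def2-TZVP//B3LYP-D3(BJ)/def2-SVP in the gas phase that comes to 90.4 kcal/mol. Against that value, the blind forecast of 52.0 kcal/mol for the barrier in electronic energy above the minimum at the reactant end of the path at ωB97M-V/def2-TZVP//B3LYP-D3(BJ)/def2-SVP in the gas phase was 38.4 kcal/mol too low.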